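The three-atom partner `[CH:9]#[N+:4][NH-:8]` is an open chain: C9 carries one hydrogen and is joined by a triple bond to N4, the central atom with the formal positive charge, and N8 at the other end carries one hydrogen and the formal negative charge. The alkene `[CH2:3]=[CH:6]C(=O)N(C)C` has two distinct ends: C3 is a bare methylene end, whereas C6 carries one hydrogen and the dimethylamide group, attached through its carbonyl carbon. With labels, the two partners read `[CH:9]#[N+:4][NH-:8]` and `CN(C)C(=O)[CH:6]=[CH2:3]`. Each end of the chain must bond to one alkene carbon, so two orientations exist. In the substituted carbon at nitrogen path, C9 bonds to C3 and N8 bonds to C6: `[CH:9]#[N+:4][NH-:8].CN(C)C(=O)[CH:6]=[CH2:3]>>CN(C)C(=O)[C@@H:6]1[NH:8][N:4]=[CH:9][CH2:3]1`. The amide-bearing carbon C6 ends next to N8 in the ring of `CN(C)C(=O)[C@H:6]1[CH2:3][CH:9]=[N:4][NH:8]1`, and C3 links it to C9. In the substituted carbon at carbon path, the pairing is crossed, with C9 bonding to C6 and N8 bonding to C3: `[CH:9]#[N+:4][NH-:8].CN(C)C(=O)[CH:6]=[CH2:3]>>CN(C)C(=O)[C@@H:6]1[CH:9]=[N:4][NH:8][CH2:3]1`. Here C6 stands next to C9 in the ring of `CN(C)C(=O)[C@@H:6]1[CH:9]=[N:4][NH:8][CH2:3]1`, and C3 sits between C6 and N8. Two bonds form on each path, and both products are five-membered rings. On each path C3-C6 drops to a single bond, and C9-N4 goes from the triple bond of the chain to the double bond of the ring.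

From the structures alone, the orbitals at the two ends should decide between these orientations. The forecaster reasoned that C9 would carry the largest coefficient of the filled frontier orbital of the chain. The forecaster argued that the amide carbonyl would pull density away from C3 and leave the empty orbital of the alkene concentrated there. The best overlap should then come with C9 approaching C3 and N8 approaching C6. The crossed pairing would set the large coefficient at C9 on the small one at C6, and the forecaster thought that this would raise its barrier. The forecaster expected that the path forming C9-C3 and N8-C6 would have the lower barrier. The forecaster also judged that the gap between the two transition states would be clear.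

Energies are given in electronic energy at ωB97M-V/def2-TZVP//B3LYP-D3(BJ)/def2-SVP in the gas phase, unless something else is named, and a barrier is counted from the separated molecules. On the order of the two barriers, the blind forecast that the substituted carbon at nitrogen path would have the lower barrier holds: the barrier in electronic energy above the separated molecules at ωB97M-V/def2-TZVP//B3LYP-D3(BJ)/def2-SVP in the gas phase on the substituted carbon at carbon path, 3.7 kcal/mol, is higher than that on the substituted carbon at nitrogen path, 1.9 kcal/mol. The blind forecast of 3.0 kcal/mol for the gap by which the substituted carbon at nitrogen path would lie below the other, both barriers taken in electronic energy above the separated molecules at ωB97M-V/def2-TZVP//B3LYP-D3(BJ)/def2-SVP in the gas phase, came out 1.2 kcal/mol too large, which counts as a hit.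

What do the two saddle points look like? Both transition states hold the reacting atoms in a ring of five atoms, with the amide carbonyl group s-cis to the reacting C3-C6 double bond. For the degree of bond formation, by bond order is meant the Wiberg bond order in the IAO basis, at B3LYP-D3(BJ)/def2-SVP. One saddle point has 2.26 Å for C9-C3 and 2.53 Å for N8-C6 at the transition state of the substituted carbon at nitrogen path. There, C9-C3 has covered 28% of the way to its product bond order, and N8-C6 has covered 18% of the way to its product bond order. The other saddle point has 2.41 Å for C9-C6 and 2.26 Å for N8-C3 at the transition state of the substituted carbon at carbon path. In this structure, C9-C6 has covered 23% of the way to its product bond order, and N8-C3 has covered 29% of the way to its product bond order.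

The substituted carbon at nitrogen path is favoured over the substituted carbon at carbon path, of the paths computed. Put as a single gap, the barrier in electronic energy above the separated molecules at ωB97M-V/def2-TZVP//B3LYP-D3(BJ)/def2-SVP in the gas phase of the substituted carbon at nitrogen path lies 1.8 kcal/mol below that of the substituted carbon at carbon path. As for the place of the saddle points along the reaction, the transition state is early in both paths. On the product side, the reaction energy in electronic energy between the separate, relaxed molecules of the two sides at ωB97M-V/def2-TZVP//B3LYP-D3(BJ)/def2-SVP in the gas phase on the substituted carbon at nitrogen path, -69.4 kcal/mol, is lower than that on the substituted carbon at carbon path, -67.7 kcal/mol. Finally, the barrier in electronic energy above the separated molecules at B3LYP-D3(BJ)/def2-SVP in the gas phase on the substituted carbon at carbon path, 0.8 kcal/mol, is higher than that on the substituted carbon at nitrogen path, -1.7 kcal/mol.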